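`Clc1ccc([N:7]=[N+:4]=[N-:9])cc1.c1coc([C:5]#[CH:2])c1`

Study notes, for later me. Bonds to make: N7-C2 and N9-C5, across `Clc1ccc([N:7]=[N+:4]=[N-:9])cc1.c1coc([C:5]#[CH:2])c1>>Clc1ccc(-[n:7]2[n:4][n:9][c:5](-c3ccco3)[cH:2]2)cc1`.

The step drawn here, read from left to right, is a 1,3-dipolar cycloaddition of an azide to an alkyne.

Reading the left side atom by atom. N7 carries the chlorophenyl ring, with the chlorine para to N7. N4 is the middle nitrogen, with the formal plus charge, and N9 is the end nitrogen, with the formal minus charge. In the other partner, C5 carries the furan ring, attached through the furan carbon next to the ring oxygen. C2 is the terminal carbon with its one hydrogen. C2 and C5 are drawn with a triple bond between them.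

Now the right side. The product holds a new five-membered ring. Going round it: N7, N4, N9, C5, C2. The chlorophenyl ring is still on N7, the furan ring is still on C5, and the hydrogen is still on C2. The formal charges on N4 and N9 are gone as drawn. N7 is joined to C2 and C5 is joined to C2, so both substituted ring atoms sit next to C2.

On to the calculation. For all the energies here, unless something else is named, barriers are counted from the complex of the two partners and given in electronic energy, in the gas phase, at B3LYP-D3(BJ)/def2-SVP. For the bonds, the bond orders are of Wiberg's kind, in the IAO basis and the charges are IAO charges. The path runs in one stage.

Where on the path does the transition state lie? The transition state is reached at 31% of the stretch of the path in which the bonds change. How far have the bonds come there? Judged by how far the bond changes have come at the transition state, 22% on average (under 40% early, over 60% late), the transition state is early; the per cent of the stretch says where it lies on the way, which is another measure. How high is it? The calculation finds a 21.9 kcal/mol barrier in electronic energy above the complex of the two partners at B3LYP-D3(BJ)/def2-SVP in the gas phase. Right beside it stands a 25.2 kcal/mol barrier in electronic energy above the complex of the two partners at ωB97M-V/def2-TZVP//B3LYP-D3(BJ)/def2-SVP in the gas phase.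

Do N7-C2 and N9-C5 change one after the other, or together? Along the path N9-C5 and N7-C2 change together. And which of the two is further along at the transition state? N7-C2 and N9-C5 are about equally far along at the transition state.

The atoms to watch now are N7 and N9. The point at 51% of the stretch of the path in which the bonds change has an electronic energy at B3LYP-D3(BJ)/def2-SVP in the gas phase of 16.0 kcal/mol above the complex of the two partners, with 1.98 Å for N7-C2 (bond order 0.54), 1.97 Å for N9-C5 (0.57). Next look at C2 and C5, the carbons drawn triple-bonded on the left. The point at 97% of that stretch has an energy of -41.1 kcal/mol, with 1.47 Å for N7-C2 (bond order 1.15), 1.43 Å for N9-C5 (1.20).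

Further on, the path goes on beyond the point at 97% of that stretch: the energy there is still 22.9 kcal/mol above the minimum at the product end of the path. The calculation gives a -64.0 kcal/mol reaction energy in electronic energy between the minima at the two ends of the path at B3LYP-D3(BJ)/def2-SVP in the gas phase.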